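In the sulfine `C[C:7](C)=[S+:6][O-:8]`, C7 carries two methyl groups and is double-bonded to S6, which bears a formal positive charge; S6 also carries O8, which bears a formal negative charge. The partner `[CH:4]#[C:1]CC(C)(C)C` is a terminal alkyne: C4 carries a hydrogen, and C1 carries a methylene group that leads on to a tert-butyl group. The step is drawn as `C[C:7](C)=[S+:6][O-:8].CC(C)(C)C[C:1]#[CH:4]>>CC(C)(C)C[C:1]1=[CH:4][O:8][S:6][C:7]1(C)C`. The step drawn here, read from left to right, is a 1,3-dipolar cycloaddition of a sulfine (a thiocarbonyl oxide) to an alkyne. Two bonds form, C7-C1 and O8-C4. The carbon bearing the two methyl groups thus joins the alkyne carbon bearing the methylene group, and the oxygen joins the alkyne carbon bearing the hydrogen. C7-S6 drops to a single bond. C1-C4, drawn triple in the alkyne, is drawn double in the product. The product is a five-membered ring of C1, C4, O8, S6 and C7, in which S6 remains bonded to C7 and O8 and carries no formal charge.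

The saddle point and the minima on both sides were optimised at B3LYP-D3(BJ)/def2-SVP in the gas phase, and every other level named here is a single point on those structures. At the saddle point, the reacting atoms form a ring of five atoms. What barrier separates the two molecules from the ring, and what is the reaction energy? How far do these two numbers differ from one level to another? Unless something else is named, an energy here is an electronic energy at B3LYP-D3(BJ)/def2-SVP in the gas phase, and a barrier is counted from the separated molecules. On the optimised structures, the calculation finds a barrier in electronic energy above the separated molecules at B3LYP-D3(BJ)/def2-SVP in the gas phase that comes to 15.9 kcal/mol, and with it a -54.7 kcal/mol reaction energy in electronic energy between the separate, relaxed molecules of the two sides at B3LYP-D3(BJ)/def2-SVP in the gas phase.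

The first change concerns the basis set alone. On the same structures, the step now has a barrier in electronic energy above the separated molecules at B3LYP-D3(BJ)/def2-TZVP//B3LYP-D3(BJ)/def2-SVP in the gas phase that comes to 24.0 kcal/mol, beside a -36.2 kcal/mol reaction energy in electronic energy between the separate, relaxed molecules of the two sides at B3LYP-D3(BJ)/def2-TZVP//B3LYP-D3(BJ)/def2-SVP in the gas phase. Going from B3LYP-D3(BJ)/def2-SVP to B3LYP-D3(BJ)/def2-TZVP//B3LYP-D3(BJ)/def2-SVP, in electronic energy in the gas phase, raises the barrier, counted from the separated molecules, by 8.1 kcal/mol.

Four further levels keep that basis set, each with a functional of its own, and all four are compared with the level of the geometry. The first of the four assigns the step a barrier in electronic energy above the separated molecules at PBE0-D3(BJ)/def2-TZVP//B3LYP-D3(BJ)/def2-SVP in the gas phase that comes to 23.0 kcal/mol, with a -44.4 kcal/mol reaction energy in electronic energy between the separate, relaxed molecules of the two sides at PBE0-D3(BJ)/def2-TZVP//B3LYP-D3(BJ)/def2-SVP in the gas phase. Going from B3LYP-D3(BJ)/def2-SVP to PBE0-D3(BJ)/def2-TZVP//B3LYP-D3(BJ)/def2-SVP, in electronic energy in the gas phase, raises the barrier, counted from the separated molecules, by 7.0 kcal/mol. The second assigns it a barrier in electronic energy above the separated molecules at M06-2X/def2-TZVP//B3LYP-D3(BJ)/def2-SVP in the gas phase that comes to 26.7 kcal/mol, with a -42.5 kcal/mol reaction energy in electronic energy between the separate, relaxed molecules of the two sides at M06-2X/def2-TZVP//B3LYP-D3(BJ)/def2-SVP in the gas phase. Going from B3LYP-D3(BJ)/def2-SVP to M06-2X/def2-TZVP//B3LYP-D3(BJ)/def2-SVP, in electronic energy in the gas phase, raises the barrier, counted from the separated molecules, by 10.7 kcal/mol. Third in the series stands a barrier in electronic energy above the separated molecules at ωB97X-D/def2-TZVP//B3LYP-D3(BJ)/def2-SVP in the gas phase that comes to 28.7 kcal/mol, beside a -41.9 kcal/mol reaction energy in electronic energy between the separate, relaxed molecules of the two sides at ωB97X-D/def2-TZVP//B3LYP-D3(BJ)/def2-SVP in the gas phase. Going from B3LYP-D3(BJ)/def2-SVP to ωB97X-D/def2-TZVP//B3LYP-D3(BJ)/def2-SVP, in electronic energy in the gas phase, raises the barrier, counted from the separated molecules, by 12.7 kcal/mol. The series closes with a barrier in electronic energy above the separated molecules at ωB97M-V/def2-TZVP//B3LYP-D3(BJ)/def2-SVP in the gas phase that comes to 25.8 kcal/mol, beside a -43.4 kcal/mol reaction energy in electronic energy between the separate, relaxed molecules of the two sides at ωB97M-V/def2-TZVP//B3LYP-D3(BJ)/def2-SVP in the gas phase. Going from B3LYP-D3(BJ)/def2-SVP to ωB97M-V/def2-TZVP//B3LYP-D3(BJ)/def2-SVP, in electronic energy in the gas phase, raises the barrier, counted from the separated molecules, by 9.9 kcal/mol.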